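`O=[N+]([O-])c1cccc(C[CH:5]=[O+:3][BH3-:4])c1`

What is the barrier of the step below, and which numbers can stand for it?

The reacting atoms sit in a short side chain. C5 carries one hydrogen and a methylene group, and that methylene group joins it to a benzene ring with a nitro group in the meta position. C5 is doubly bound to O3, which bears a formal positive charge. O3 is joined to B4, which bears a formal negative charge and three hydrogens, H4 among them. The step as drawn is `O=[N+]([O-])c1cccc(C[CH:5]=[O+:3][BH3-:4])c1>>O=[N+]([O-])c1cccc(C[CH2:5][O:3][BH2:4])c1`. The step drawn here, read from left to right, is a hydride shift from boron to carbon in the Lewis adduct of a borane and a carbonyl compound. The H4-C5 bond forms, the B4-H4 bond breaks, and C5-O3 drops to a single bond.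

From these structures one would expect H4 to need only a swing across to C5. The forecaster reasoned that the boron is already anionic and that the acceptor carbon is already cationic. It reasoned that the electronic drive should be large. One would expect the nitro group to sharpen the electrophilicity of C5 slightly through the methylene group. The forecaster expected nothing on the reacting atoms to block the path of the hydride. The forecaster judged the exchange of a boron-hydrogen bond and a carbon-oxygen pi bond for a carbon-hydrogen bond and a covalent oxygen-boron bond to be very favorable.

Now to the height of the climb, where one convention applies: energies are given in electronic energy at ωB97M-V/def2-TZVP//B3LYP-D3(BJ)/def2-SVP in the gas phase, unless something else is named, and a barrier is counted from the reactant at its lowest located minimum. The bare electronic energy comes first, and the calculation gives a 13.1 kcal/mol barrier in electronic energy above the reactant at its lowest located minimum at ωB97M-V/def2-TZVP//B3LYP-D3(BJ)/def2-SVP in the gas phase. The blind forecast of 12.0 kcal/mol for the barrier in electronic energy above the reactant at its lowest located minimum at ωB97M-V/def2-TZVP//B3LYP-D3(BJ)/def2-SVP in the gas phase was 1.1 kcal/mol too low, which counts as a hit.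

Zero-point energy is the vibrational energy that a molecule retains even in its lowest state. With this term included, the step shows a 12.0 kcal/mol barrier in electronic energy with zero-point energy above the reactant at its lowest located minimum at ωB97M-V/def2-TZVP//B3LYP-D3(BJ)/def2-SVP in the gas phase. Enthalpy comes next, with an 11.8 kcal/mol barrier in enthalpy above the reactant at its lowest located minimum at ωB97M-V/def2-TZVP//B3LYP-D3(BJ)/def2-SVP in the gas phase. The free energy gives an 11.9 kcal/mol barrier in free energy (harmonic, 1 atm) above the reactant at its lowest located minimum at ωB97M-V/def2-TZVP//B3LYP-D3(BJ)/def2-SVP in the gas phase. A separate treatment of the low modes gives a 12.1 kcal/mol barrier in free energy (low modes after Grimme, 1 atm) above the reactant at its lowest located minimum at ωB97M-V/def2-TZVP//B3LYP-D3(BJ)/def2-SVP in the gas phase. The other standard state brings an 11.9 kcal/mol barrier in free energy (harmonic, 1 M) above the reactant at its lowest located minimum at ωB97M-V/def2-TZVP//B3LYP-D3(BJ)/def2-SVP in the gas phase. With the low modes treated separately, it brings a 12.1 kcal/mol barrier in free energy (low modes after Grimme, 1 M) above the reactant at its lowest located minimum at ωB97M-V/def2-TZVP//B3LYP-D3(BJ)/def2-SVP in the gas phase.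

The step leads to `[BH2:4][O:3][CH2:5]Cc1cccc([N+](=O)[O-])c1`, in which the former H4 sits on C5 and boron carries no formal charge. The path has a reaction energy of -40.9 kcal/mol in electronic energy between the minima at the two ends of the path at B3LYP-D3(BJ)/def2-SVP in the gas phase. The step has a reaction energy of -41.5 kcal/mol in electronic energy between the minima at the two ends of the path at ωB97M-V/def2-TZVP//B3LYP-D3(BJ)/def2-SVP in the gas phase. The two sides have a reaction energy of -41.5 kcal/mol in electronic energy between the separate, relaxed molecules of the two sides at ωB97M-V/def2-TZVP//B3LYP-D3(BJ)/def2-SVP in the gas phase. The blind forecast of -38.0 kcal/mol for the reaction energy in electronic energy between the separate, relaxed molecules of the two sides at ωB97M-V/def2-TZVP//B3LYP-D3(BJ)/def2-SVP in the gas phase was 3.5 kcal/mol too high.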